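I start with the drawing: `F/[C:10]([CH3:6])=[CH:8]/[CH:3]=[CH:1]\[CH:4]=[CH:9]\Cl>>F[C:10](=[CH2:6])/[CH:8]=[CH:3]\[CH:1]=[CH:4]/[CH2:9]Cl`. C6 is a methyl carbon and carries H6. C6 sits on C10, and C10 bears the fluorine. At the other end of the chain, C9 bears the chlorine. C8, C3, C1 and C4 lie between C10 and C9. I commit to the bond changes now. The C6-H6 bond breaks and the C9-H6 bond forms. C6-C10, C8-C3 and C1-C4 each rise to a double bond. C10-C8, C3-C1 and C4-C9 each drop to a single bond.

As drawn, from left to right, this step is a [1,7]-sigmatropic hydrogen shift.

What would the structures lead one to expect? The forecaster pictured a cyclic transition state that would ease the shift. The forecaster reasoned that the methyl hydrogen was allylic and would be somewhat loosened. The forecaster reasoned that chlorine would make C9 a reasonable acceptor for the arriving hydrogen. The forecaster expected the step to end uphill. It reasoned that the alkene would give up its alkyl substitution and that chlorine would give up its vinylic placement. It judged that each loss would cost energy, while the conjugation length would stay unchanged.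

Now I need energies, and I fix the convention: unless something else is named, an energy here is an electronic energy at ωB97M-V/def2-TZVP on geometries from B3LYP-D3(BJ)/def2-SVP in the gas phase, and a barrier is counted from the reactant at its lowest located minimum. For the climb, the calculation arrives at a barrier in electronic energy above the reactant at its lowest located minimum at ωB97M-V/def2-TZVP//B3LYP-D3(BJ)/def2-SVP in the gas phase that comes to 31.7 kcal/mol. The blind forecast of 24.0 kcal/mol for the barrier in electronic energy above the reactant at its lowest located minimum at ωB97M-V/def2-TZVP//B3LYP-D3(BJ)/def2-SVP in the gas phase was 7.7 kcal/mol too low.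

I move on to the other kinds of energy. Zero-point energy is the vibrational energy that a molecule keeps even at absolute zero. With that term in place, I have a barrier in electronic energy with zero-point energy above the reactant at its lowest located minimum at ωB97M-V/def2-TZVP//B3LYP-D3(BJ)/def2-SVP in the gas phase that comes to 29.2 kcal/mol. Enthalpy comes next, with a barrier in enthalpy above the reactant at its lowest located minimum at ωB97M-V/def2-TZVP//B3LYP-D3(BJ)/def2-SVP in the gas phase that comes to 28.2 kcal/mol. For free energy, I write down a barrier in free energy (harmonic, 1 atm) above the reactant at its lowest located minimum at ωB97M-V/def2-TZVP//B3LYP-D3(BJ)/def2-SVP in the gas phase that comes to 31.0 kcal/mol. The treatment of the low modes brings a barrier in free energy (low modes after Grimme, 1 atm) above the reactant at its lowest located minimum at ωB97M-V/def2-TZVP//B3LYP-D3(BJ)/def2-SVP in the gas phase that comes to 30.5 kcal/mol. The standard state is the final item on my list, and there I have a barrier in free energy (low modes after Grimme, 1 M) above the reactant at its lowest located minimum at ωB97M-V/def2-TZVP//B3LYP-D3(BJ)/def2-SVP in the gas phase that comes to 30.5 kcal/mol.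

Where does the count begin? The minimum at the reactant end of the path is a starting point of its own, and from it I read a barrier in electronic energy above the minimum at the reactant end of the path at ωB97M-V/def2-TZVP//B3LYP-D3(BJ)/def2-SVP in the gas phase that comes to 26.4 kcal/mol.

Now I turn to where the step leads. The step has a 2.9 kcal/mol reaction energy in electronic energy between the minima at the two ends of the path at ωB97M-V/def2-TZVP//B3LYP-D3(BJ)/def2-SVP in the gas phase. The path also shows a 4.4 kcal/mol reaction energy in electronic energy between the minima at the two ends of the path at B3LYP-D3(BJ)/def2-SVP in the gas phase. The molecules show a 5.1 kcal/mol reaction energy in electronic energy between the separate, relaxed molecules of the two sides at ωB97M-V/def2-TZVP//B3LYP-D3(BJ)/def2-SVP in the gas phase. The blind forecast of 3.0 kcal/mol for the reaction energy in electronic energy between the separate, relaxed molecules of the two sides at ωB97M-V/def2-TZVP//B3LYP-D3(BJ)/def2-SVP in the gas phase was 2.1 kcal/mol too low.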